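`C[Si](C)(C)C[N@@H+:7](C)[BH3-:4].[CH2:1]=[O:9]`

The nitrogen N7 carries a methyl group, a trimethylsilylmethyl group, the hydrogen H7 and the boron B4. B4 carries three hydrogens, H4 among them, and the silicon stands one carbon away from N7. The partner is formaldehyde, with C1 double-bonded to O9. The reaction as drawn is `C[Si](C)(C)C[N@@H+:7](C)[BH3-:4].[CH2:1]=[O:9]>>C[Si](C)(C)C[N:7](C)[BH2:4].[CH3:1][OH:9]`. As drawn, from left to right, this step is a transfer of two hydrogens from an amine borane to a carbonyl group. In the drawing, B4-H4 and H7-N7 break, while H4-C1 and H7-O9 form, and C1-O9 drops to a single bond.

From these structures one would expect a single cyclic passage, with the boron-bound hydrogen going as a hydride and the nitrogen-bound hydrogen going as a proton. The forecaster reasoned that the charges would never separate. The forecaster argued that the groups on nitrogen would make the boron hydrogens slightly more hydridic. The carbon of formaldehyde should be very accessible, and the barrier should lie beneath those of ketone reductions. For the reaction energy, the forecaster reasoned that hydrogenating a carbonyl would be strongly downhill. Dehydrogenating the amine borane should cost only a little, since boron-nitrogen double-bond character would compensate. The forecaster expected a clearly exothermic step overall.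

For what comes next, energies are given in electronic energy at ωB97M-V/def2-TZVP//B3LYP-D3(BJ)/def2-SVP in the gas phase and a barrier is counted from the separated molecules, unless something else is named. For the saddle point the calculation gives a barrier of 4.5 kcal/mol at ωB97M-V/def2-TZVP//B3LYP-D3(BJ)/def2-SVP in the gas phase, in electronic energy, above the separated molecules. The blind forecast of 19.0 kcal/mol for the barrier in electronic energy above the separated molecules at ωB97M-V/def2-TZVP//B3LYP-D3(BJ)/def2-SVP in the gas phase came out 14.5 kcal/mol too high.

Zero-point energy is the vibrational energy that a molecule keeps even at absolute zero, and the bare electronic energy leaves it out. With that term included, the count comes to a barrier of 5.0 kcal/mol at ωB97M-V/def2-TZVP//B3LYP-D3(BJ)/def2-SVP in the gas phase, in electronic energy with zero-point energy, above the separated molecules. Enthalpy brings a barrier of 3.8 kcal/mol at ωB97M-V/def2-TZVP//B3LYP-D3(BJ)/def2-SVP in the gas phase, in enthalpy, above the separated molecules. Passing to free energy, the calculation has a barrier of 16.3 kcal/mol at ωB97M-V/def2-TZVP//B3LYP-D3(BJ)/def2-SVP in the gas phase, in free energy (harmonic, 1 atm), above the separated molecules. Treating the low modes after Grimme leaves a barrier of 16.6 kcal/mol at ωB97M-V/def2-TZVP//B3LYP-D3(BJ)/def2-SVP in the gas phase, in free energy (low modes after Grimme, 1 atm), above the separated molecules. The change of standard state gives a barrier of 14.7 kcal/mol at ωB97M-V/def2-TZVP//B3LYP-D3(BJ)/def2-SVP in the gas phase, in free energy (low modes after Grimme, 1 M), above the separated molecules. The harmonic counterpart stands at a barrier of 14.4 kcal/mol at ωB97M-V/def2-TZVP//B3LYP-D3(BJ)/def2-SVP in the gas phase, in free energy (harmonic, 1 M), above the separated molecules.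

Two partners also offer a second zero, the complex that they form at the reactant end of the path. From that minimum the climb comes out as a barrier of 11.4 kcal/mol at ωB97M-V/def2-TZVP//B3LYP-D3(BJ)/def2-SVP in the gas phase, in electronic energy, above the complex of the two partners. The same zero, with the low modes treated as before, gives a barrier of 11.7 kcal/mol at ωB97M-V/def2-TZVP//B3LYP-D3(BJ)/def2-SVP in the gas phase, in free energy (low modes after Grimme, 1 atm), above the complex of the two partners.

The path closes with a reaction energy of -21.5 kcal/mol at ωB97M-V/def2-TZVP//B3LYP-D3(BJ)/def2-SVP in the gas phase, in electronic energy, between the minima at the two ends of the path. The calculation also has a reaction energy of -22.4 kcal/mol at B3LYP-D3(BJ)/def2-SVP in the gas phase, in electronic energy, between the minima at the two ends of the path. The separated molecules give a reaction energy of -22.9 kcal/mol at ωB97M-V/def2-TZVP//B3LYP-D3(BJ)/def2-SVP in the gas phase, in electronic energy, between the separate, relaxed molecules of the two sides. The blind forecast of -27.0 kcal/mol for the reaction energy in electronic energy between the separate, relaxed molecules of the two sides at ωB97M-V/def2-TZVP//B3LYP-D3(BJ)/def2-SVP in the gas phase came out 4.1 kcal/mol too low.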